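What the forecaster had in this case were the structures, the bonds that change, the level, the medium and the question; it had no number from the calculation. The step as drawn is `c1csc(/[CH:4]=[CH:2]/[CH:6]=[CH2:5])c1.CC(=O)OC[CH:3]=[O:1]>>CC(=O)OC[C@@H:3]1[C@H:4](c2cccs2)[CH:2]=[CH:6][CH2:5][O:1]1`. The step drawn here, read from left to right, is a hetero-Diels-Alder reaction of a diene with a heterodienophile. Partner A is `[CH2:5]=[CH:6]/[CH:2]=[CH:4]/c1cccs1`, which bears C2, C4, C5 and C6, and partner B is `CC(=O)OC[CH:3]=[O:1]`, which bears O1 and C3.

Reading the drawing, C4 carries the thiophene ring and C5 is the unsubstituted methylene end, while C3 is the aldehyde carbon that carries the acetoxymethyl group. Two bonds form, C4-C3 and C5-O1, and a six-membered ring closes that holds O1. C3-O1 drops to a single bond, C4-C2 and C6-C5 each drop to a single bond, and C2-C6 rises to a double bond. The path treated here is the endo one, with acetoxymethyl as the reference group, and its reacting atoms form a ring of six atoms.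

From these structures alone, the forecaster reasoned that the carbonyl carbon would be the electrophilic end and, probably mistakenly, that the thiophene ring would make C4 the most nucleophilic diene terminus, a role that more likely falls to the far end, C5. It expected C4-C3 to be well advanced at the transition state. The forecaster thought the carbonyl oxygen a poor nucleophile toward a terminal alkene carbon, so C5-O1 should lag at that point. On the energy, the forecaster reasoned that the ester group would make the carbonyl a somewhat better dienophile. The forecaster also expected a free-energy cost from bringing two molecules together. The forecaster concluded that the transition state would be central.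

The energies come first. The level is ωB97M-V/def2-TZVP//B3LYP-D3(BJ)/def2-SVP in the gas phase, the energies are given in free energy (low modes after Grimme, 1 atm) and a barrier is counted from the separated molecules, unless something else is named. For this step the calculation gives a barrier that comes to 41.0 kcal/mol in free energy (low modes after Grimme, 1 atm) above the separated molecules at ωB97M-V/def2-TZVP//B3LYP-D3(BJ)/def2-SVP in the gas phase. The blind forecast of 28.0 kcal/mol for the barrier in free energy (low modes after Grimme, 1 atm) above the separated molecules at ωB97M-V/def2-TZVP//B3LYP-D3(BJ)/def2-SVP in the gas phase was 13.0 kcal/mol too low. The overall change comes as a -3.0 kcal/mol reaction energy in free energy (low modes after Grimme, 1 atm) between the separate, relaxed molecules of the two sides at ωB97M-V/def2-TZVP//B3LYP-D3(BJ)/def2-SVP in the gas phase. The saddle point has a single imaginary frequency of 556i cm-1, and the path runs in one stage.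

Now the geometry of that saddle point. The carbon-carbon bond appears with C4-C3 measuring 2.11 Å at the transition state. The forecast of 2.05 Å for C4-C3 was 0.06 Å too short, which counts as a hit. On the carbon-oxygen side, the optimised structure has C5-O1 measuring 1.90 Å. The forecast of 2.55 Å for C5-O1 was 0.65 Å too long. For scale, the path closes with C4-C3 measuring 1.55 Å at the product end of the path and C5-O1 measuring 1.41 Å. Across the saddle point, C4-C3 makes up 46% of the stretching of the two forming bonds in the imaginary mode, and C5-O1 makes up 54% of the stretching of the two forming bonds in the imaginary mode.

The electronic description comes next. Charges are IAO charges and bond orders are Wiberg bond orders in the IAO basis, at B3LYP-D3(BJ)/def2-SVP. Between the two molecules, partner A has given up 0.16 e of charge at the transition state, and partner B has taken up 0.16 e of charge at the transition state. Along the carbon chain of partner A, the calculation has a C4-C2 bond order of 1.33 at the transition state, a C2-C6 bond order of 1.48 and a C6-C5 bond order of 1.38. The carbonyl unit of partner B shows a C3-O1 bond order of 1.40. The bond order of C4-C3 at the transition state, 0.43, and that of C5-O1, 0.45, are about the same. C4-C3 has made 45% of its change in bond order at the transition state, and C5-O1 has made 46% of its change in bond order. At the transition state, C5-O1 and C4-C3 are about equally far along. On average the two forming bonds stand at 45% of their change in bond order at the transition state. The blind forecast that the transition state would be central holds: the saddle point is central.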